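Take the reaction as drawn, and look at what stands around the two reacting atoms: `C(NC(=O)C(C)C)[C@]1(N)CN(CC1)c1nc[n:5]c2c1c(c[nH]2)C.C[CH2:2][Br:7]>>N[C@]1(CNC(=O)C(C)C)CCN(c2c3c([nH]cc3C)[n+:5](cn2)[CH2:2]C)C1.[Br-:7]`. What sits next to N5? It is a ring nitrogen with two neighbours: a ring carbon bearing one hydrogen, and a fusion carbon that also carries the ring nitrogen with its hydrogen. N5 itself bears no hydrogen and no substituent. And C2 in the bromoethane? It is a methylene carbon bonded to a methyl group and to Br7. Now compare the two sides of the drawing. N5-C2 forms, C2-Br7 breaks, and in the products N5 has a formal positive charge and Br7 a formal negative one. In kind, the step is a substitution of halide by the ring nitrogen of a pyridine-type ring.

So what is open for you? How high is the barrier of this step? Is that height one number, or does it depend on the kind of energy you quote? And does it depend on where you place the zero?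

We need a convention before any number: gas-phase electronic energy is meant, measured from the separated molecules, where nothing else is named. OrbMol v2 (a neural network potential) supplied both geometries and energies. The computation yields a barrier of 28.7 kcal/mol in electronic energy above the separate molecules. A single initial conformer underlies the barrier.

What happens when you leave bare electronic energy behind? The next kind we can look at is free energy, with low modes after Grimme. In that treatment each vibration's entropy lies between that of a harmonic oscillator and that of a free rotor, the softer the vibration the closer to the rotor, while zero-point energy and enthalpy stay harmonic. For this saddle point you now read a barrier of 41.8 kcal/mol in free energy (1 atm, 298 K, Grimme's treatment of low modes) above the separate molecules. The barrier measured from the separated molecules grows by 13.1 kcal/mol as free energy replaces electronic energy.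

Now the other question: where does the count begin? Two partners offer two places for the zero. Take the second place, and you get a barrier of 34.3 kcal/mol in electronic energy above the complex of both partners. From the complex of the two partners the electronic barrier is 5.6 kcal/mol higher than from the separated molecules. And in free energy? There you get a barrier of 34.5 kcal/mol in free energy above the complex of both partners. The potential mimics ωB97M-V/def2-TZVPD.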